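`C[C:1](C)=[S+:7][O-:9].FC(F)(F)C[C:3]#[CH:2]`

Five atoms make up the ring in which the bonds change: C1, S7 and O9 of `C[C:1](C)=[S+:7][O-:9]`, and C2 and C3 of `FC(F)(F)C[C:3]#[CH:2]`. Read the sulfur molecule along its chain. C1 carries two methyl groups and is double-bonded to S7, S7 has the formal plus charge, and O9, on sulfur, has the formal minus charge. That makes a three-atom unit with a carbon at one end and an oxygen at the other. In the alkyne, C2 carries the hydrogen, and C3 carries the methylene group that leads on to the trifluoromethyl group. The two ends of the triple bond are different, so the three-atom unit can join up in two ways. Note to self: each path is named for what the substituted carbon, C3, ends up bonded to.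

The substituted carbon at carbon path is `C[C:1](C)=[S+:7][O-:9].FC(F)(F)C[C:3]#[CH:2]>>C[C:1]1(C)[S:7][O:9][CH:2]=[C:3]1CC(F)(F)F`: C1-C3 forms and O9-C2 forms. The substituted carbon at oxygen path is `C[C:1](C)=[S+:7][O-:9].FC(F)(F)C[C:3]#[CH:2]>>C[C:1]1(C)[S:7][O:9][C:3](CC(F)(F)F)=[CH:2]1`: C1-C2 forms and O9-C3 forms. In each drawn product C1-S7 drops to a single bond, and the link between C2 and C3 is drawn double.

A few things are open. How far apart are the reacting atoms at each transition state, and how far have the new bonds come? What barrier does each path have? Do the two new bonds of a path keep pace with each other? And what do the finished rings come to in energy?

By bond order is meant the Wiberg bond order in the IAO basis, at B3LYP-D3(BJ)/def2-SVP. Take the substituted carbon at carbon path. The optimised saddle point has 2.33 Å for C1-C3 and 2.04 Å for O9-C2 at the transition state of the substituted carbon at carbon path. Now the bond orders: C1-C3 has made 30% of its change in bond order, and O9-C2 has made 30% of its change in bond order.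

Over to the substituted carbon at oxygen path. Its saddle point has 2.17 Å for C1-C2 and 2.20 Å for O9-C3 at the transition state of the substituted carbon at oxygen path. Again the bond orders: C1-C2 has made 36% of its change in bond order, and O9-C3 has made 25% of its change in bond order.

For the energies, unless the sentence names something else, read every energy as electronic energy at ωB97M-V/def2-TZVP on geometries from B3LYP-D3(BJ)/def2-SVP in the gas phase and every barrier as measured from the separated molecules. How high is each saddle point? In the calculation, from the substituted carbon at oxygen path to the substituted carbon at carbon path the barrier in electronic energy above the separated molecules at ωB97M-V/def2-TZVP//B3LYP-D3(BJ)/def2-SVP in the gas phase goes up by 2.9 kcal/mol, from 21.7 kcal/mol to 24.6 kcal/mol. That settles the computed comparison: the substituted carbon at oxygen path is favoured over the substituted carbon at carbon path, of the paths computed.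

Back to the saddle points, one question at a time. On the substituted carbon at carbon path, do the two new bonds keep pace? O9-C2 and C1-C3 are about equally far along at the transition state of the substituted carbon at carbon path. Where do the saddle points sit between the starting molecules and the rings? The transition state is early in both paths.

What about the other end of each path, the rings themselves? The reaction energy in electronic energy between the separate, relaxed molecules of the two sides at ωB97M-V/def2-TZVP//B3LYP-D3(BJ)/def2-SVP in the gas phase on the substituted carbon at oxygen path, -49.5 kcal/mol, is lower than that on the substituted carbon at carbon path, -47.6 kcal/mol.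

Same two saddle points, one more pair of barriers: the barrier in electronic energy above the separated molecules at B3LYP-D3(BJ)/def2-SVP in the gas phase on the substituted carbon at carbon path, 14.7 kcal/mol, is higher than that on the substituted carbon at oxygen path, 12.3 kcal/mol.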